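`C[BH-:8](C)[N+:9](c1ccc(Br)cc1)=[CH2:4]>>C[B:8](C)[N:9](c1ccc(Br)cc1)[CH3:4]`

`CC(=O)OC[N+:9]([BH-:8](C)C)=[CH2:4]>>CC(=O)OC[N:9]([B:8](C)C)[CH3:4]`

The pair shown is made of two reactions of a single class: from left to right as drawn, a hydride shift from boron to carbon in the Lewis adduct of a borane and an imine each time.

The 4-bromophenyl member and the acetoxymethyl member differ in a single group, the one on N9: a 4-bromophenyl ring in the first, an acetoxymethyl group in the second. The left-hand side of each reaction is an adduct with two opposite formal charges, negative on B8 and positive on N9. There B8 carries H8, and N9 is double-bonded to the methylene carbon C4. On the right-hand side B8 and N9 carry no formal charge, B8 has no bond to hydrogen, and C4 is a methyl carbon that holds the former H8. For both members, H8-C4 forms, B8-H8 breaks and C4-N9 drops to a single bond. The varied group sits directly on N9, an atom whose bonds change, on both sides of each reaction. In the 4-bromophenyl member a ring carbon is bonded to N9, and the bromine stands further off, at the para position of the ring. In the acetoxymethyl member a methylene carbon is bonded to N9, and the ester oxygen on that carbon and the acetyl group behind it stand further off.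

Structures are not part of the comparison: reactants and products are the gas-phase ones in both media; for both members the reaction energy is taken between the reactant and the product, each at its lowest located minimum, right-hand side less left-hand side; reaction energies are ranked with their signs, the more negative being the lower, and not ranked at 1.0 kcal/mol or less apart; neither the kind of energy nor the level changes: each number is an electronic reaction energy at B3LYP-D3(BJ)/def2-SVP.

In the gas phase the reaction energy of the 4-bromophenyl member is -37.7 kcal/mol and that of the acetoxymethyl member -39.8 kcal/mol; the difference comes to 2.1 kcal/mol, and the lower value belongs to the acetoxymethyl member.

The 4-bromophenyl member has a reaction energy of -33.2 kcal/mol in a conductor-like polarizable continuum model of acetonitrile, the acetoxymethyl member one of -34.7 kcal/mol: the acetoxymethyl member is lower in reaction energy by 1.5 kcal/mol.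

The difference, the acetoxymethyl member's reaction energy less the 4-bromophenyl member's, is itself a reaction energy: that of a formal exchange, the acetoxymethyl member's reaction run forwards and the 4-bromophenyl member's run backwards.

On going from the gas phase to the conductor-like model of acetonitrile the reaction energy of the 4-bromophenyl member shifts by +4.5 kcal/mol, the one of the acetoxymethyl member by +5.1 kcal/mol; that takes the difference from -2.1 kcal/mol to -1.5 kcal/mol: a change of 0.6 kcal/mol.

In this class, where 115 pairs of 80 reactions are counted, signs aside, the median is 5.5 kcal/mol for a reaction energy's shift and 0.6 kcal/mol for a difference's change, and 1.0 kcal/mol bounds the change in eight pairs out of ten; 79 pairs can be ranked in the gas phase, and in the conductor-like model of acetonitrile the ranking is unchanged in 69, reversed in none and lost, as too close, in 10; this pair is part of that count.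

If the pair is a new one of this class, carry the difference in the gas phase over unchanged; eight times out of ten the difference in the conductor-like model of acetonitrile lies within 1.0 kcal/mol of that; in 69 of the 79 ranked pairs the lower member stays the same; the 0.6 kcal/mol of a difference compares with 5.5 kcal/mol for a reaction energy on its own: at least double; whether the continuum model is right in itself, these counts do not say.

This pair: a change of 0.6 kcal/mol in the difference, within the 1.0 kcal/mol that covers eight pairs in ten; the acetoxymethyl member stays the lower member, in the gas phase and in the conductor-like model of acetonitrile.

How often such an estimate holds was counted on some computed cases of the class; for further cases it may hold less often.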